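Which bonds change in the step drawn here, and how high is its barrier? Read from the left side of `C[C@H]1[N:2]([CH3:3])[C:7]1(C)[CH3:8]>>C[C@H]1[N+:2]([CH2-:3])=[C:7]1C.[CH4:8]`, the groups at the reacting atoms are these: N2 bears the methyl carbon C3, one of whose three hydrogens is H3, and next to N2 in the ring stands C7, which bears two methyl groups, one of them the methyl carbon C8. The reacting atoms of this step are thus C3, H3, C8, C7 and N2. Its class: steps of two public data sets, computed anew, in which bonds between the same elements form, break and change their order in the same pattern.

The reactant, `C[C@H]1[N:2]([CH3:3])[C:7]1(C)[CH3:8]`, is an aziridine: a ring of three atoms made up of N2, C7 and one further carbon. That further carbon carries one hydrogen and one methyl group, and its stereocentre is drawn the same way on both sides of the reaction. N2 has three single bonds and carries no formal charge in the reactant, and C7 carries no hydrogen.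

Three drawn changes make up the step. The C3-H3 bond breaks, so H3 leaves the methyl group on nitrogen. The C7-C8 bond breaks, so the methyl group C8 leaves the ring. The C8-H3 bond forms, and this new bond makes methane, `C`. The other product is `[CH2-:3][N+:2]1=[C:7](C)[C@H]1C`, in which N2-C7 rises to a double bond inside the ring of three atoms, N2 bears a formal positive charge and C3 is a methylene end with a formal negative charge. The N2-C3 bond is drawn single on both sides. At the saddle point the reacting atoms form a ring of five atoms.

The geometries come from B3LYP-D3(BJ)/def2-SVP; the barriers, electronic energies in the gas phase, count from the minimum at the reactant end of the path. From M06-2X/def2-TZVP to ωB97M-V/def2-TZVP this step's barrier goes from 98.0 kcal/mol to 98.8 kcal/mol: by +0.8 kcal/mol. The class's own record, 48 steps computed alike: a median move of +0.3 kcal/mol, eight of ten from -0.4 kcal/mol to +1.1 kcal/mol: this step lies inside that span. Between M06-2X/def2-TZVP and ωB97M-V/def2-TZVP the class's median move is small, +0.3 kcal/mol: on a next step of this class computed alike it is the allowance that counts: 0.8 kcal/mol around the barrier at M06-2X/def2-TZVP with the median added, as in eight of ten or more of these steps. For this step the sum is 98.3 kcal/mol and the barrier at ωB97M-V/def2-TZVP 98.8 kcal/mol: 0.5 kcal/mol apart, within the allowance; taken as it is, the barrier at M06-2X/def2-TZVP misses that at ωB97M-V/def2-TZVP by 0.8 kcal/mol; this step is itself among the 48 steps counted.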